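The 4-pyridyl member: `C[N:9]([C:6](c1ccncc1)=[O:3])[SiH:2](C)C>>C/[N:9]=[C:6](\c1ccncc1)[O:3][SiH:2](C)C`

The hydrogen member: `C[N:9]([CH:6]=[O:3])[SiH:2](C)C>>C/[N:9]=[CH:6]/[O:3][SiH:2](C)C`

Taken from left to right as drawn, each of the two reactions is a 1,3-shift of a silyl group from nitrogen to oxygen.

Same in both reactions: the four atoms whose bonds change, Si2, O3, C6 and N9, along with the dimethylsilyl group built on Si2 and the methyl group on N9. Left-hand side, for both members: an amide, with C6 double-bonded to O3 and single-bonded to N9. N9 carries Si2, and O3 is bound to C6 alone. Right-hand side, for both members: Si2 sits on O3, and N9 is left with C6 and its methyl group. New on the right: Si2-O3 forms. Gone from the left: Si2-N9 breaks. In the drawing, C6-O3 drops to a single bond and N9-C6 rises to a double bond.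

The one changed group is the group on C6. In the 4-pyridyl member it is a six-membered pyridine ring, joined through the ring carbon opposite the ring nitrogen. In the hydrogen member it is a lone hydrogen atom. C6 is itself an atom whose bonds change, so on each side the group sits on such an atom, two bonds from O3 and two from N9. The ring nitrogen of the 4-pyridyl member is further off, across the ring.

Only the level changes; the reaction energies stay electronic and in the gas phase; both reaction energies are defined alike: the difference between the reactant and the product, each at its lowest located minimum, with the left-hand side subtracted; lower means further towards the negative; at 1.0 kcal/mol or less apart, two reaction energies are too close to call; the structures of reactants and products were optimised once, at B3LYP-D3(BJ)/def2-SVP, and both levels use them.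

At B3LYP-D3(BJ)/def2-SVP the reaction energy of the 4-pyridyl member is 3.2 kcal/mol and that of the hydrogen member 4.7 kcal/mol, so that the 4-pyridyl member lies 1.5 kcal/mol lower.

At ωB97M-V/def2-TZVP the 4-pyridyl member shows a reaction energy of 1.8 kcal/mol, the hydrogen member one of 2.5 kcal/mol, 0.7 kcal/mol from each other: no lower member is named.

Run the hydrogen member's reaction forwards and the 4-pyridyl member's backwards, on paper: the energy of that exchange is the hydrogen member's reaction energy less the 4-pyridyl member's.

On going from B3LYP-D3(BJ)/def2-SVP to ωB97M-V/def2-TZVP the reaction energy of the 4-pyridyl member shifts by -1.4 kcal/mol, the one of the hydrogen member by -2.2 kcal/mol; with its sign, the difference is +1.5 kcal/mol before and +0.7 kcal/mol after the change, 0.8 kcal/mol apart.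

For 244 counted pairs from 171 reactions of the class, this change of level shifts a reaction energy by 1.8 kcal/mol and the difference within a pair by 0.4 kcal/mol, median sizes; in eight pairs out of ten the difference changes by at most 0.8 kcal/mol; for the 119 pairs that can be ranked at B3LYP-D3(BJ)/def2-SVP, the ranking at ωB97M-V/def2-TZVP is the same in 87, reversed in 1 and too close to call in 31; this pair was itself counted for the class.

For one more pair from the class, estimate the difference at ωB97M-V/def2-TZVP by the one at B3LYP-D3(BJ)/def2-SVP; eight times out of ten the two lie within 0.8 kcal/mol; the ranking is kept in 87 of 119 ranked pairs; one reaction energy alone shifts by 1.8 kcal/mol in the median, at least double the 0.4 kcal/mol of a difference; whether either level is right in itself, these counts do not say.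

In this pair the difference changes by 0.8 kcal/mol, within the rule's 0.8 kcal/mol; at B3LYP-D3(BJ)/def2-SVP the lower reaction energy belongs to the 4-pyridyl member; at ωB97M-V/def2-TZVP the call is too close.

How often such an estimate holds was counted on some computed cases of the class; for further cases it may hold less often.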